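On the left of `COC[CH2:5][S:6][S@:1](C(C)(C)C)=[O:2]>>COC[CH:5]=[S:6].CC(C)(C)[S:1][OH:2]`, S1 carries a tert-butyl group and the oxygen O2, and its third neighbour is S6. S6 sits on C5, a methylene carbon that bears H5, a second hydrogen and a methoxymethyl group.

The step drawn here, read from left to right, is a syn elimination of a thiosulfinate over five centres, giving a thiocarbonyl compound and a sulfenic acid.

The starting material is `COC[CH2:5][S:6][S@@:1](=[O:2])C(C)(C)C`, with S1 drawn as a stereocentre and one carbon between C5 and the methoxy oxygen. The C5-H5 bond breaks and the O2-H5 bond forms, with H5 passing from carbon to oxygen. The S6-S1 bond breaks as well, and this splits the molecule in two. C5-S6 rises to a double bond, and S1-O2 drops to a single bond. At the saddle point C5, S6, S1, O2 and H5 form a ring of five atoms. The products are `COC[CH:5]=[S:6]`, in which C5 now bears one hydrogen and a double bond to S6, and `CC(C)(C)[S:1][OH:2]`, in which S1 bears a hydroxyl group and is no longer a stereocentre.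

The geometries come from B3LYP-D3(BJ)/def2-SVP; the barriers, electronic energies in the gas phase, count from the reactant at its lowest located minimum. This step's barrier reads 17.8 kcal/mol at B3LYP/def2-SVP and 18.4 kcal/mol at B3LYP-D3(BJ)/def2-SVP, a move by +0.6 kcal/mol. In its class the 96 steps computed alike have a median move of +0.7 kcal/mol; eight of ten are found in the span from +0.1 kcal/mol to +1.9 kcal/mol: this step lies inside that span. The class moves by +0.7 kcal/mol in the median, by less than its allowance; on a single step the median may help or not; for a next step computed alike expect the barrier at B3LYP-D3(BJ)/def2-SVP within 1.2 kcal/mol of its barrier at B3LYP/def2-SVP plus the class's median: it held in eight of ten or more of these steps. If nothing is added, this step's barrier at B3LYP/def2-SVP is 0.6 kcal/mol off the one at B3LYP-D3(BJ)/def2-SVP; the sum with the median is 18.5 kcal/mol, 0.1 kcal/mol the distance left: within the allowance. This step is itself among the 96 steps counted. A basis as small as def2-SVP describes oxidised sulfur poorly. This step's barrier is better taken from ωB97M-V/def2-TZVP, which on the same geometries gives 29.3 kcal/mol.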